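What could the forecaster see, and what could it not? It had the drawn structures and the bonds that change, along with the level and the medium, and it had no number of the calculation. The step as drawn: `C[Si](C)(C)O[C:7]1=[CH:4][CH2:1][C:9](=O)[O:2][C@@H:8]1C>>C[Si](C)(C)O/[C:7](=[CH:8]\C)[CH:4]=[CH2:1].O=[C:9]=[O:2]`. The step drawn here, read from left to right, is a retro-hetero-Diels-Alder loss of carbon dioxide from a 3,6-dihydro-2-pyranone to a diene.

The reactant is a six-membered ring of C1, C4, C7, C8, O2 and C9. A silyloxy group stands on C7, a methyl group stands on C8, and C9 carries the carbonyl oxygen. C4 and C7 share the ring double bond. Two bonds break, C1-C9 and C8-O2. C1-C4 rises to a double bond, C7-C8 rises to a double bond, C4-C7 drops to a single bond, and O2-C9 gains double-bond character in the carbon dioxide.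

What has to be known? Three things: how high the climb is, how far the two breaking bonds stretch at the top, and what the top looks like.

The forecaster reasoned that two sigma bonds had to weaken before the new pi system was complete, which would cost energy. It thought that the silyloxy group on C7 would lower the barrier by stabilising an electron-poor allylic fragment, a premise that is probably mistaken, since C7 is the middle carbon of that fragment, where a donor gives little stabilisation. The forecaster expected C8-O2 to stretch further than C1-C9 because O2 should be an excellent leaving partner. It pictured both bonds past their bonded lengths but short of separation. The forecaster pictured a diene only partly formed and a carbon dioxide still bent, and it concluded that the transition state would be central.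

Now to the numbers, and the terms have to be fixed before any height can be weighed: energies are given in free energy (harmonic, 1 atm) at ωB97M-V/def2-TZVP//B3LYP-D3(BJ)/def2-SVP in the gas phase, unless something else is named, and a barrier is counted from the reactant at its lowest located minimum. What lies between the two sides of the step? The calculation has a -10.9 kcal/mol reaction energy in free energy (harmonic, 1 atm) between the separate, relaxed molecules of the two sides at ωB97M-V/def2-TZVP//B3LYP-D3(BJ)/def2-SVP in the gas phase. And the height that the step must clear comes out as a 42.1 kcal/mol barrier in free energy (harmonic, 1 atm) above the reactant at its lowest located minimum at ωB97M-V/def2-TZVP//B3LYP-D3(BJ)/def2-SVP in the gas phase. The blind forecast of 31.0 kcal/mol for the barrier in free energy (harmonic, 1 atm) above the reactant at its lowest located minimum at ωB97M-V/def2-TZVP//B3LYP-D3(BJ)/def2-SVP in the gas phase lies 11.1 kcal/mol under the calculated value.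

Is that top a true saddle point? The optimised structure has a single imaginary frequency of 416i cm-1. Which bonds move in that mode? Of the stretching of the two breaking bonds in the imaginary mode, C1-C9 makes up 51%.

Next, the distances, one bond at a time. The ring starts with C1-C9 measuring 1.52 Å at the reactant end of the path, and the saddle point has C1-C9 measuring 1.72 Å at the transition state. The forecast of 2.05 Å for C1-C9 is 0.33 Å longer than the calculated value. The same check on the carbon-oxygen bond brings C8-O2 measuring 1.43 Å at the reactant end of the path, then C8-O2 measuring 2.23 Å at the transition state. The forecast of 2.15 Å for C8-O2 is 0.08 Å shorter than the calculated value and counts as a hit.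

A distance is still only a distance. How much bonding survives at that point is a matter of bond orders, and here bond orders are Wiberg bond orders in the IAO basis and charges are IAO charges, at B3LYP-D3(BJ)/def2-SVP. The saddle point has C1-C9 with a bond order of 0.68 at the transition state and C8-O2 with a bond order of 0.26. What of the bonds that are drawn to change in order? Along the carbon chain the same structure shows C1-C4 with a bond order of 1.24, C7-C8 with a bond order of 1.35 and C4-C7 with a bond order of 1.42. The departing fragment has O2-C9 with a bond order of 1.47.

How far has each breaking bond come on its way? C1-C9 has made 30% of its change in bond order, and C8-O2 has made 72% of its change in bond order. The two breaking bonds have made 51% of their change in bond order on average, with a synchronicity of 0.59 at the transition state. That leaves the look of the saddle point as a whole. The blind forecast that the transition state would be central holds: the saddle point is central.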